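`CO[C:1]1=[N:9][C@H:7](C(C)(C)C)[CH2:4]1`

The bonds to look at are C4-C7, C4-C1, N9-C7 and C1-N9 in `CO[C:1]1=[N:9][C@H:7](C(C)(C)C)[CH2:4]1>>CO[C:1](/[N:9]=[CH:7]/C(C)(C)C)=[CH2:4]`. As drawn, from left to right, this step is a four-electron ring opening of a 1-azetine. The reactant, `CO[C:1]1=[N:9][C@H:7](C(C)(C)C)[CH2:4]1`, is a four-membered ring made of C1, N9, C7 and C4. The one double bond of that ring joins C1 and N9. C1 carries a methoxy group through its oxygen and has C4 as its other ring neighbour. C4 is a ring methylene: it bears two hydrogens and is bonded to C1 and to C7. C7 bears one hydrogen and a tert-butyl group, a carbon with three methyl groups on it. With N9 and C4 as its other two neighbours, C7 has four different groups around it and is drawn as a stereocentre with a defined configuration. N9 carries no substituent of its own and is bonded to C1 and C7 alone.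

Across the arrow, C4-C7 breaks, and this opens the ring. C1-N9 drops to a single bond. C4-C1 rises to a double bond. N9-C7 rises to a double bond. The product, `[CH2:4]=[C:1](/[N:9]=[CH:7]/C(C)(C)C)OC`, is an open chain with a new double bond on each side of the C1-N9 link. C4 is now a terminal methylene on C1, which still bears the methoxy group. C7 now bears its hydrogen and the tert-butyl group as an imine carbon, with C1 and the tert-butyl group drawn on opposite sides of the N9-C7 double bond. Reactant and product are isomers, and each hydrogen stays on the carbon where it is drawn in the reactant.

In this class one molecule passes through the saddle point; level, geometries and harmonic frequencies: B3LYP-D3(BJ)/def2-SVP, gas phase; both barriers count from the reactant at its lowest located minimum. Vibrations keep half a quantum each even at absolute zero: the zero-point energy; its change on the way to the saddle point goes into the barrier. A correction of -2.1 kcal/mol leads from 33.9 kcal/mol in electronic energy to 31.8 kcal/mol with zero-point energy. Four in five of 329 counted reactions of the class show a correction from -2.1 kcal/mol to -1.5 kcal/mol, median -1.8 kcal/mol. Taking 1.8 kcal/mol off the electronic barrier of each of these reactions gave the one with zero-point energy to within 0.3 kcal/mol in at least four cases in five: the margin to keep. What the median correction gives here, 32.1 kcal/mol, misses the computed 31.8 kcal/mol by 0.3 kcal/mol: inside the margin.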